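Here is today's case, as drawn: `C[SiH:3](C)[C@H:2]1[CH:8]=[CH:1][CH:5]=[C:4]1c1ccccc1F>>C[SiH:3](C)[C@@H:8]1[CH:2]=[C:4](c2ccccc2F)[CH:5]=[CH:1]1`.

Which bonds have to be made and broken? Si3-C8 forms and Si3-C2 breaks. The dimethylsilyl group, with its two methyl groups and its one hydrogen on silicon, leaves C2 and ends on C8.

What does that ask of the carbon ring? Read the left side with me, atom by atom. C2 carries the silicon and one hydrogen, and it is joined to C8 and to C4. C8 is double-bonded to C1, C1 is singly bonded to C5, C5 is double-bonded to C4, and C4 is bonded back to C2. So you are looking at a five-membered carbon ring with two double bonds and a single saturated ring carbon, and that saturated carbon holds the silyl group.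

Now read the right side the same way. The silicon stands on C8, and C8 is the saturated ring carbon. C2 is double-bonded to C4, and C5 is double-bonded to C1. You can write the changes down straight away. C2-C4 rises to a double bond. C1-C5 rises to a double bond. C8-C1 drops to a single bond. C5-C4 drops to a single bond.

Does the skeleton change? Count the ring atoms and you get five on each side. C2 and C8 are direct neighbours in the ring, so the silyl group crosses one ring bond, and the two double bonds are redrawn around it. Every ring hydrogen stays on its carbon. Two bonds to silicon and four ring bonds are therefore all that change, and one saddle point stands between the two minima.

So how high is that saddle point?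

No structure was relaxed in a solvent: each number there rests on single points at the gas-phase geometries and is set against the gas phase; energies are electronic, at B3LYP-D3(BJ)/def2-SVP, the barrier counted from the minimum at the reactant end of the path; 0.5 kcal/mol or less counts as about the same.

For this step the calculation arrives at a barrier of 14.9 kcal/mol in the gas phase.

In acetonitrile the conductor-like model lowers the barrier by 0.5 kcal/mol and SMD lowers it by 0.8 kcal/mol: the first counts as about the same as in the gas phase.

In toluene the conductor-like model lowers the barrier by 0.3 kcal/mol and SMD lowers it by 0.5 kcal/mol: both count as about the same as in the gas phase.

C4 holds the ortho-fluorophenyl group on both sides of the step.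

In the conductor-like model the barrier comes out about the same in acetonitrile and in toluene: 0.2 kcal/mol apart.

By charge is meant the IAO charge.

The labelled atoms are the silicon Si3 and the five ring carbons C1, C2, C4, C5 and C8: at them Si3-C8 forms, Si3-C2 breaks, C2-C4 and C1-C5 rise to double bonds, and C8-C1 and C5-C4 drop to single bonds.

Signs aside, the labelled atoms bear about as much charge at the transition state as at the reactant end of the path.

In every 100 steps computed alike whose labelled atoms bear about as much charge, signs aside, at the transition state, acetonitrile in the conductor-like model lowers the barrier in 46, raises it in 18 and leaves it about the same in 36: this step belongs to the 36 with about the same barrier; in SMD acetonitrile lowers this step's barrier.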